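The ring in which the bonds change has five atoms at the transition state of `C1CC[CH:3]=[N+:5]([O-:4])C1.c1cc(C[C:1]#[CH:8])co1>>c1cc(C[C:1]2=[CH:8][O:4][N:5]3CCCC[C@H:3]32)co1`: C3, N5, O4, C8 and C1. Take the left-hand molecule. It is a six-membered ring in which C3 is doubly bonded to N5; N5 carries a formal plus charge, and O4, the oxygen on N5, a formal minus charge. In the right-hand molecule, C8 is the alkyne end that bears a hydrogen, and C1 carries a methylene link to a furan ring. Across the arrow, two bonds form: C3-C1 and O4-C8. C3-N5 drops to a single bond, and C1-C8, triple in the alkyne, is double in the product. The furan ring and its methylene link come through as drawn on the left.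

As drawn, from left to right, this step is a 1,3-dipolar cycloaddition of a nitrone to an alkyne.

How high is the climb to that saddle point, and how much energy comes out over the whole step? And what do those two numbers become at other levels? The saddle point and the minima on both sides were optimised at B3LYP-D3(BJ)/def2-SVP, and each other level here is a single point on those geometries. The setting, unless another is named: electronic energy, B3LYP-D3(BJ)/def2-SVP, the gas phase, with a barrier measured from the separated molecules. For the climb, the calculation finds a barrier of 8.2 kcal/mol in electronic energy above the separated molecules at B3LYP-D3(BJ)/def2-SVP in the gas phase. The step as a whole comes with a -48.6 kcal/mol reaction energy in electronic energy between the separate, relaxed molecules of the two sides at B3LYP-D3(BJ)/def2-SVP in the gas phase.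

What stands there once the dispersion term is taken away and the basis set is kept? The climb then comes out as a barrier of 18.4 kcal/mol in electronic energy above the separated molecules at B3LYP/def2-SVP//B3LYP-D3(BJ)/def2-SVP in the gas phase. For the whole step, the same single points give a -40.9 kcal/mol reaction energy in electronic energy between the separate, relaxed molecules of the two sides at B3LYP/def2-SVP//B3LYP-D3(BJ)/def2-SVP in the gas phase. At B3LYP-D3(BJ)/def2-SVP, in electronic energy, the D3(BJ) dispersion term lowers the barrier, counted from the separated molecules, by 10.2 kcal/mol.

Next comes a change of basis set, with the dispersion term still left off. What do these single points give? Here the answer for the climb is a barrier of 17.8 kcal/mol in electronic energy above the separated molecules at B3LYP/6-31G(d)//B3LYP-D3(BJ)/def2-SVP in the gas phase. The step as a whole carries a -42.0 kcal/mol reaction energy in electronic energy between the separate, relaxed molecules of the two sides at B3LYP/6-31G(d)//B3LYP-D3(BJ)/def2-SVP in the gas phase. Going from B3LYP-D3(BJ)/def2-SVP to B3LYP/6-31G(d)//B3LYP-D3(BJ)/def2-SVP, in electronic energy in the gas phase, raises the barrier, counted from the separated molecules, by 9.6 kcal/mol.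

That leaves a different functional, back on the basis set of the optimisation. What does it make of the same saddle point? The calculation arrives at a barrier of 10.3 kcal/mol in electronic energy above the separated molecules at ωB97X-D/def2-SVP//B3LYP-D3(BJ)/def2-SVP in the gas phase. Across the whole step it has a -53.9 kcal/mol reaction energy in electronic energy between the separate, relaxed molecules of the two sides at ωB97X-D/def2-SVP//B3LYP-D3(BJ)/def2-SVP in the gas phase. Going from B3LYP-D3(BJ)/def2-SVP to ωB97X-D/def2-SVP//B3LYP-D3(BJ)/def2-SVP, in electronic energy in the gas phase, raises the barrier, counted from the separated molecules, by 2.1 kcal/mol. Outside that comparison, ωB97M-V/def2-TZVP, which benchmarks usually find more accurate, gives this step a barrier of 13.4 kcal/mol and a reaction energy of -48.2 kcal/mol on the same geometries.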